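`F[C:6]1=[CH:4][CH:3]=[CH:7][C@H:2]1[SiH3:8]`

Notes to self, read off the drawing. The silyl group sits on C2, the one saturated ring carbon of `F[C:6]1=[CH:4][CH:3]=[CH:7][C@H:2]1[SiH3:8]`, and C2 carries one hydrogen as well. One neighbour of C2 is C6, which carries the fluorine and no hydrogen. The other neighbour is C7, which carries one hydrogen. Reactant and product are each a five-membered carbon ring. With labels the reactant is `F[C:6]1=[CH:4][CH:3]=[CH:7][C@H:2]1[SiH3:8]`. Going round from C2, the ring runs through C6, C4, C3 and C7 and back to C2. The double bonds lie between C6 and C4 and between C3 and C7. C3 and C4 carry one hydrogen each. Silicon is Si8, and it carries three hydrogens on both sides of the reaction.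

The whole change in one line: `F[C:6]1=[CH:4][CH:3]=[CH:7][C@H:2]1[SiH3:8]>>F[C:6]1=[CH:2][C@H:7]([SiH3:8])[CH:3]=[CH:4]1`. The silyl group moves from C2 across to C7, on the side of C2 away from the fluorine: Si8-C7 forms and Si8-C2 breaks. In the same step the ring bonds reorganise. C2-C6 rises to a double bond and C3-C4 rises to a double bond, while C7-C3 drops to a single bond and C4-C6 drops to a single bond. C2 and C7 are joined by a single bond in both drawings.

The product is `FC1=C[C@H]([SiH3])C=C1`, labelled `F[C:6]1=[CH:2][C@H:7]([SiH3:8])[CH:3]=[CH:4]1`, an isomer of the reactant. C7 is now the saturated ring carbon, with the silyl group and one hydrogen on it. C2 keeps its one hydrogen and is now a doubly bonded ring carbon. The fluorine stays on C6. In the reactant the carbon bearing silicon is bonded directly to the carbon bearing fluorine; in the product C2 stands between them, and the other neighbour of C7 is C3.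

43 reactions that we have computed ourselves make up a card of this reaction's class: each, as drawn, a [1,5]-sigmatropic shift of a silyl group around a cyclopentadiene ring, each with a path that joins its two ends; all of them are computed here along the path that moves the silyl group from the saturated ring carbon to the neighbouring ring carbon on the side away from the ring's other group, and start from a 5-(dimethylsilyl)cyclopentadiene with a group at position 1, a 5-silylcyclopentadiene with a group at position 1 or a 5-(trimethylsilyl)cyclopentadiene with a group at position 1. Energies are electronic energies at ωB97M-V/def2-TZVP//B3LYP-D3(BJ)/def2-SVP in the gas phase; a barrier counts from the minimum at the reactant end of the path. On the card the middle eight tenths of the barriers run from 12.3 kcal/mol to 14.3 kcal/mol, around a median of 12.8 kcal/mol. As an estimate for a member left out, the median of the others has a mean absolute error of 0.7 kcal/mol; for 91% of the members it lies within two kcal/mol. Made without this reaction, the estimate is 12.8 kcal/mol. Its calculated barrier is 13.6 kcal/mol. Against the card's middle eight tenths this barrier lies inside the span. The estimate came out 0.8 kcal/mol too low, a miss about as large as the card's mean error of 0.7 kcal/mol. At the saddle point, for Si8-C7 the card's middle eight tenths run from 2.14 Å to 2.20 Å, the card's estimate is 2.15 Å, the calculated length 2.15 Å; for Si8-C2 the card's middle eight tenths run from 2.14 Å to 2.19 Å, the card's estimate is 2.16 Å, the calculated length 2.14 Å. The saddle point is central, judged by how far the bond changes have come.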